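In which ring of reacting atoms do the bonds change in `C=[CH:9]O.[H]/N=[CH:5]\[NH2:3]>>N=[CH2:5].C=[C:9](O)[NH2:3]`, and how large is the barrier of this step? This step is classed by the bonds that change in it: a carbon-hydrogen bond forms, a carbon-nitrogen bond forms, a carbon-hydrogen bond breaks and a carbon-nitrogen bond breaks; the other members are steps that start from two molecules, taken from a public data set and computed anew, that share this pattern. The class takes in which changing bonds share an atom and leaves out all else in a structure; in size the members go up to 9 non-hydrogen atoms. At the saddle point the ring holds four atoms, C9, H9, C5 and N3, with H9 and N3 each standing between the two carbons. Ethenol, the one reactant, is a two-carbon enol: a methylene end stands double-bonded to C9, and C9 carries a hydroxyl group and the hydrogen H9. Formamidine, the other reactant, has a single carbon, C5, which carries one hydrogen, a double bond to an imino nitrogen with its own hydrogen, and a single bond to N3. N3 is the nitrogen of an amino group and bears two hydrogens. C9-H9 breaks and C5-H9 forms, and N3-C5 breaks and N3-C9 forms. H9 is common to the two carbon-hydrogen bonds, N3 to the two carbon-nitrogen bonds. The products are methanimine, in which C5 now bears the former H9 beside its own hydrogen, and an amino enol, in which N3 with its two hydrogens stands on C9 in the place of H9, next to the hydroxyl group and the methylene end. Both barriers count from the separated molecules, at B3LYP-D3(BJ)/def2-SVP, with geometries and harmonic frequencies of that level, as ideal gases at 298.15 K and 1 atm each; in this class two molecules meet at the saddle point. Three terms lead from the electronic barrier to the free energy of activation: zero-point energy, thermal enthalpy, and minus the temperature times the entropy, each as a change. This step has an electronic barrier of 83.3 kcal/mol; in free energy it stands at 93.6 kcal/mol: a correction of +10.3 kcal/mol. Two molecules become one unit at the saddle point, so free motion turns into vibration: the entropy term alone comes to +12.9 kcal/mol. Over 60 counted steps of the class: a median correction of +11.3 kcal/mol, +8.1 kcal/mol to +12.3 kcal/mol for four in five; this step's correction lies inside that range. An estimate for a further step of the class: its electronic barrier and 11.3 kcal/mol on top, give or take 3.2 kcal/mol; at least four counted steps in five bear that out. The rule's answer for this step is 94.6 kcal/mol, the calculated barrier 93.6 kcal/mol; they part by 1.0 kcal/mol: inside the margin.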